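Problem. The reaction is `C[C:6](C)([CH3:2])[CH:10](N)[OH:5].C[CH:7]=[O:4]>>C[C:6](C)=[CH2:2].N[CH:10]=[O:5].C[CH2:7][OH:4]`. How high is the barrier, and what are the lengths of the five forming and breaking bonds at the transition state? What follows is electronic energy at B3LYP-D3/TZVP in the gas phase wherever nothing else is named, with each barrier counted from the separate reactants, each as the data set optimised it on its own. The RGD1 data set gives the energies, at B3LYP-D3/TZVP; ours, on the set's geometries, are the bond orders and charges, at B3LYP-D3(BJ)/def2-SVP; the set assigned the saddle point to this reaction with a trained classifier, and it reports no path followed from it at a DFT level.

Solution. The amino alcohol `C[C:6](C)([CH3:2])[CH:10](N)[OH:5]` carries a quaternary carbon C6 next to the carbinol carbon C10, which holds the amino group and the hydroxyl group O5-H5. One methyl group on C6 supplies C2 and H2. The partner `C[CH:7]=[O:4]` offers only its carbonyl group, C7 and O4. On the product side stand an alkene, `[CH2:2]=[C:6](C)C`, an amide, `N[CH:10]=[O:5]`, and an alcohol, `C[CH2:7][OH:4]`. Setting the two sides against each other gives the list of changes. C2-H2 breaks, C6-C10 breaks and O5-H5 breaks. H2-C7 forms and H5-O4 forms. C6-C2 rises to a double bond, C10-O5 rises to a double bond, and C7-O4 drops to a single bond. The aldehyde thus takes up two hydrogen atoms, one on carbon and one on oxygen, while the amino alcohol falls apart into two unsaturated fragments. The reacting atoms C2, H2, C7, O4, H5, O5, C10 and C6 close a ring of eight atoms at the saddle point.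

What kind of transition state is this, and how evenly are the five bonds changed in it? A convention is needed here: by bond order is meant the Wiberg bond order in the IAO basis, by charge the IAO charge, at B3LYP-D3(BJ)/def2-SVP on the data set's geometries. On its position, this is a central transition state, and the several forming and breaking bonds have made 47% of their change in bond order on average at the transition state. The calculation gives a synchronicity of 0.84 at the transition state.

How does H2 stand between its two carbon atoms? On this hydrogen, C2-H2 stands at 54% of its change in bond order at the transition state, and H2-C7 stands at 51% of its change in bond order. How does H5 stand between the two oxygen atoms? Here O5-H5 stands at 32% of its change in bond order, and H5-O4 stands at 32% of its change in bond order. Comparing the two hydrogen transfers, H2-C7 is further along than H5-O4 at the transition state, and C2-H2 is further along than O5-H5 at the transition state. How far has the carbon-carbon bond of the fragmentation changed? For it, C6-C10 stands at 64% of its change in bond order at the transition state, and at the transition state, O5-H5 is less advanced than C6-C10.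

What do these shares mean in distances? The calculation gives lengths of 1.36 Å for H2-C7 and 1.41 Å for H5-O4 and 1.39 Å for C2-H2 and 2.19 Å for C6-C10 and 1.08 Å for O5-H5 at the transition state.

How high does a saddle point with three bonds breaking and two forming lie? The calculation gives a barrier of 60.3 kcal/mol in electronic energy at B3LYP-D3/TZVP in the gas phase (above the separate reactants, each as the data set optimised it on its own). How do the two sides compare in energy? The calculation gives a reaction energy in electronic energy at B3LYP-D3/TZVP in the gas phase (between the molecules of the two sides, each as the data set optimised it on its own) that comes to 7.4 kcal/mol. For the way back it gives a reverse barrier of 52.9 kcal/mol in electronic energy at B3LYP-D3/TZVP in the gas phase (above the separate products, each as the data set optimised it on its own).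

The answer: a barrier of 60.3 kcal/mol in electronic energy at B3LYP-D3/TZVP in the gas phase (above the separate reactants, each as the data set optimised it on its own); H2-C7 at 1.36 Å and H5-O4 at 1.41 Å and C2-H2 at 1.39 Å and C6-C10 at 2.19 Å and O5-H5 at 1.08 Å at the transition state.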